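Start with the groups on the reacting atoms in this step: `C[C:2](C)=[C:5]=O.COC[C:4]#[CH:7]>>COC[C:4]1=[CH:7][C:5](=O)[C:2]1(C)C`. What do you find there? In the ketene, C2 carries two methyl groups and C5 carries the oxygen. In the alkyne, C4 carries a methoxymethyl group and C7, the terminal carbon of the triple bond, carries one hydrogen. As drawn, from left to right, this step is a [2+2] cycloaddition of a ketene with an alkyne to a cyclobutenone.

What stands on each side? On the left you have two molecules: the ketene `C[C:2](C)=[C:5]=O`, with its double bonds running from C2 through C5 to oxygen, and the alkyne `COC[C:4]#[CH:7]`, an ether with a terminal triple bond. On the right you have one molecule, the cyclobutenone `COC[C:4]1=[CH:7][C:5](=O)[C:2]1(C)C`, which contains a four-membered ring. No atom leaves: every atom of the two reactants stands in the product.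

Which bonds are new on the product side? C2-C4 forms, joining the carbon with the two methyl groups to the carbon with the methoxymethyl group. C5-C7 forms, joining the carbonyl carbon to the carbon with the hydrogen. And which bonds are gone? Neither pair of atoms comes apart, but each loses a bond. C2-C5 drops to a single bond. C7-C4, triple on the left, is double on the right.

A single level serves throughout, B3LYP-D3(BJ)/def2-SVP in the gas phase, for geometries and harmonic frequencies too; both reaction energies are differences between the separate, relaxed molecules of the two sides, product side less reactant side; the class is one in which two molecules become one. This step has an electronic reaction energy of -47.9 kcal/mol; with zero-point energy it stands at -43.8 kcal/mol: a correction of +4.1 kcal/mol. Zero-point energy is what vibrations hold even at absolute zero; where two molecules join, part of their translation and rotation turns into new vibrations, which add to the product side's zero-point energy. Class aside, over 22,029 computed steps in which two molecules become one, none larger than 28 non-hydrogen atoms, the correction has a median of +4.5 kcal/mol, and four in five lie between +3.4 kcal/mol and +5.6 kcal/mol; a step of an unknown class can go by this: add 4.5 kcal/mol to its electronic reaction energy, give or take 1.1 kcal/mol. That margin comes from the classes counted, most of them cycloadditions, and holds less often outside them. Set apart as this class, 76 counted steps show a median correction of +4.0 kcal/mol, with +3.5 kcal/mol to +5.2 kcal/mol for four in five; the step told here stands inside that range. With the class known, add 4.0 kcal/mol to a further step's electronic reaction energy to get the one with zero-point energy, with a margin of 1.2 kcal/mol, that range's farthest reach from its median; what the margin covers is the correction's spread, not the error of a reaction energy. On this step, by the count of molecules alone, -47.9 kcal/mol plus 4.5 kcal/mol gives -43.4 kcal/mol, 0.4 kcal/mol from the computed -43.8 kcal/mol: inside the count's margin of 1.1 kcal/mol. By the class's median, -47.9 kcal/mol plus 4.0 kcal/mol, the estimate for this step is -43.9 kcal/mol: a gap of 0.1 kcal/mol to the computed -43.8 kcal/mol, inside the class's margin of 1.2 kcal/mol; of the two the class's rule lands nearer.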